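`COC(=O)[c:6]1nc[cH:3][n:9][n:5]1.CS[C:4]#[CH:8]`

C6-C8 and C3-C4 have to be made, and C6-N5 and N9-C3 have to be broken, in `COC(=O)[c:6]1nc[cH:3][n:9][n:5]1.CS[C:4]#[CH:8]>>COC(=O)[c:6]1nc[cH:3][c:4](SC)[cH:8]1.[N:9]#[N:5]`. As drawn, from left to right, this step is a Diels-Alder reaction of a triazine or pyridazine with an alkyne in which dinitrogen leaves in the same kinetic step. From the saddle point the path followed at this level leads down to the aromatic ring and dinitrogen and passes the bicyclic adduct's geometry without stopping at a minimum.

What ring carries these atoms? `COC(=O)[c:6]1nc[cH:3][n:9][n:5]1` is a triazine, a six-membered ring of three nitrogen and three carbon atoms. N5 and N9 are neighbours in it. C6 is bonded to N5 and to the third ring nitrogen, and it bears a methyl ester group. C3 is bonded to N9 and bears a hydrogen.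

What does the other molecule bring? `[CH:8]#[C:4]SC` is a terminal alkyne with the triple bond C8-C4. C4 bears a methylthio group through its sulfur, and C8 bears a hydrogen.

Which carbon meets which? C6-C8 joins the ester-bearing carbon to the hydrogen-bearing end of the alkyne. C3-C4 joins the other ring carbon to the sulfur-bearing end.

What is new in the product? `COC(=O)[c:6]1[cH:8][c:4](SC)[cH:3]cn1` has a pyridine ring, six-membered with one nitrogen, in which C4 and C8 stand between C3 and C6. N5 and N9 leave as `N#N`.

Electronic energies in the gas phase, barriers from the separated molecules; both levels on geometries from B3LYP-D3(BJ)/def2-SVP. At M06-2X/def2-TZVP this step's barrier is 20.2 kcal/mol, at ωB97M-V/def2-TZVP 19.5 kcal/mol: a move by -0.7 kcal/mol. In its class 296 steps are computed alike, median move -0.5 kcal/mol; eight of ten are found in the span from -1.0 kcal/mol to -0.1 kcal/mol: this step lies inside that span. The class's median move is small, -0.5 kcal/mol, so it is the allowance that counts; for a next step computed alike expect the barrier at ωB97M-V/def2-TZVP within 0.5 kcal/mol of its barrier at M06-2X/def2-TZVP plus the class's median: of the steps counted, eight of ten or more bear that out. This step's own barriers, 20.2 kcal/mol at M06-2X/def2-TZVP and 19.5 kcal/mol at ωB97M-V/def2-TZVP, differ by 0.7 kcal/mol; with the median added the sum reads 19.7 kcal/mol and misses by 0.2 kcal/mol: within the allowance. This step belongs to the 296 steps counted.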